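The isopropyl member is drawn as `C[C:9](C)=[CH:10][N+](=O)[O-].CC(C)[C:4](=[O:6])[O:3][OH:5]>>C[C:9]1(C)[C@@H:10]([N+](=O)[O-])[O:5]1.CC(C)[C:4]([OH:6])=[O:3]`, and the 4-chlorophenyl member as `C[C:9](C)=[CH:10][N+](=O)[O-].Clc1ccc([C:4](=[O:6])[O:3][OH:5])cc1>>C[C:9]1(C)[C@H:10]([N+](=O)[O-])[O:5]1.Clc1ccc([C:4]([OH:6])=[O:3])cc1`.

Read from left to right, both reactions drawn here are of one class: each is an epoxidation of an alkene by a peracid (the Prilezhaev reaction).

Both the isopropyl member and the 4-chlorophenyl member start from the same alkene: C9 carries two methyl groups, C10 carries one hydrogen and a nitro group, and a double bond joins C9 and C10. The partner in each is a peracid, whose chain runs from C4, which has a double bond to O6, through O3 and O5 to H5. The reacting atoms are the same in both members. C9-O5 and C10-O5 form, and a three-membered ring closes. O5-O3 breaks, and O5-H5 breaks. H5-O6 forms, placing the hydrogen on the former carbonyl oxygen. C9-C10 drops to a single bond, C4-O6 drops to a single bond, and O3-C4 rises to a double bond.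

The one group that differs stands on C4: an isopropyl group in the isopropyl member, and a 4-chlorophenyl group in the 4-chlorophenyl member, with the chlorine on the ring carbon opposite the one bonded to C4. No bond at C4 forms or breaks, but C4 is bonded to O3, which parts from O5, and to O6, which takes up H5. Between the group and O5 stand C4 and O3, and the group is attached to neither C9 nor C10.

Each member gives an epoxide, with O5 bridging C9 and C10, the two methyl groups on C9 and the nitro group on C10. C10 of the epoxide is drawn with opposite configuration in the two members, but the hand is arbitrary: the two drawn epoxides are mirror images, and each member gives both. The second product is a carboxylic acid in which C4 bears the group, a double bond to O3 and a hydroxyl group made of O6 and the former H5.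

Every barrier below is an electronic energy in the gas phase; either member's barrier starts from the separated molecules; two barriers that lie 1.0 kcal/mol or less apart count as too close to call; both levels use one set of geometries, optimised at B3LYP-D3(BJ)/def2-SVP.

At B3LYP-D3(BJ)/def2-SVP the barrier is 15.4 kcal/mol for the isopropyl member and 14.7 kcal/mol for the 4-chlorophenyl member; at 0.7 kcal/mol apart the two are too close to call.

The barriers at ωB97M-V/def2-TZVP are 27.8 kcal/mol for the isopropyl member and 25.8 kcal/mol for the 4-chlorophenyl member; the 4-chlorophenyl member's is the lower by 2.0 kcal/mol.

Set against B3LYP-D3(BJ)/def2-SVP, ωB97M-V/def2-TZVP moves the isopropyl member's barrier by +12.4 kcal/mol and the 4-chlorophenyl member's by +11.1 kcal/mol; the 4-chlorophenyl member's barrier less the isopropyl member's makes a gap of -0.7 kcal/mol before the change and of -2.0 kcal/mol after, a move of 1.3 kcal/mol.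

Among 474 counted pairs that 397 reactions of the class form, the same change of level moves a barrier by 11.5 kcal/mol in the median and a pair's gap by 0.7 kcal/mol, sizes without sign; eight of ten gaps move by 1.3 kcal/mol or less; of the 354 pairs with a called gap at B3LYP-D3(BJ)/def2-SVP the order is the same at ωB97M-V/def2-TZVP for 334, the other way round for 2 and too close to call for 18; this pair is among those counted.

When a further pair of the class is taken up, what the gap is at B3LYP-D3(BJ)/def2-SVP serves as the estimate at ωB97M-V/def2-TZVP, and eight of ten stay within 1.3 kcal/mol of that; against a gap's 0.7 kcal/mol, a barrier's own median move is 11.5 kcal/mol: twice as much or more; these numbers are on the change of level alone, not on how true either level is.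

Here the gap moves by 1.3 kcal/mol, which is within the allowance of 1.3 kcal/mol; and an order that cannot be called at B3LYP-D3(BJ)/def2-SVP is called at ωB97M-V/def2-TZVP: the lower barrier is the 4-chlorophenyl member's.

How often such an estimate holds was counted on some computed cases of the class; for further cases it may hold less often.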